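`C=[C:8](N)[CH:4](C)[CH3:2].[H]/[N:5]=[N:6]\N`

This case starts from two small molecules with plain substituents. C8 bears an amino group and a terminal methylene, and it is joined to C4. C4 bears a methyl group and also C2, a second methyl carbon that holds H2. In the other molecule N5 and N6 are joined by a double bond, N5 bears a hydrogen and N6 bears an amino group. The reaction as drawn is `C=[C:8](N)[CH:4](C)[CH3:2].[H]/[N:5]=[N:6]\N>>C[CH:4]=[CH2:2].C=[C:8](N)[N:6](N)[NH2:5]`. Two bonds form, N5-H2 and N6-C8, and two break, C2-H2 and C4-C8. C4-C2 rises to a double bond and N6-N5 drops to a single bond. H2 moves from C2 to N5, and C8 moves from C4 to N6. The reacting atoms H2, C2, C4, C8, N6 and N5 form a ring of six atoms at the transition state.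

From these structures the forecaster reasoned that the amino group on C8 would support that carbon as it bridged C4 and N6. The forecaster inferred that N6-C8 would change before C4-C8. It expected a path in two stages, with bond formation and then fragmentation. The transition state should be central in the forecaster's view. The forecaster argued that a carbon-carbon bond and a carbon-hydrogen bond would both be costly to break. The barrier was expected to depend on those two bonds and on the gain from the new double bond.

What follows is electronic energy at B3LYP-D3(BJ)/def2-SVP in the gas phase wherever nothing else is named, with each barrier counted from the complex of the two partners. Bond orders are Wiberg bond orders in the IAO basis.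

Consider H2 between C2 and N5. At 25% of the stretch of the path in which the bonds change the electronic energy at B3LYP-D3(BJ)/def2-SVP in the gas phase is 75.5 kcal/mol above the complex of the two partners, with N5-H2 at 1.20 Å (bond order 0.55), N6-C8 at 2.22 Å (0.15), C2-H2 at 1.57 Å (0.36), C4-C8 at 1.70 Å (0.86).

Where does the transition state lie? The transition state comes at 46% of the stretch of the path in which the bonds change. The blind forecast that the transition state would be central does not hold: the four forming and breaking bonds have made 66% of their change in bond order at the transition state, on average: by that measure (under 40% early, over 60% late) it is late; where it lies on the way, in per cent of the stretch, is another measure.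

How high is that saddle point? The calculation arrives at a 99.2 kcal/mol barrier in electronic energy above the complex of the two partners at ωB97M-V/def2-TZVP//B3LYP-D3(BJ)/def2-SVP in the gas phase. Beside it stands an 88.3 kcal/mol barrier in electronic energy above the complex of the two partners at B3LYP-D3(BJ)/def2-SVP in the gas phase. The blind forecast of 37.0 kcal/mol for the barrier in electronic energy above the complex of the two partners at B3LYP-D3(BJ)/def2-SVP in the gas phase lies 51.3 kcal/mol under the calculated value.

Do the bonds change together or one after the other? Along the path C4-C8 lags behind C2-H2, and along the path C2-H2 and N5-H2 change together. Along the path N6-C8 lags behind C2-H2. Regarding the course of the path as a whole, the blind forecast that the path would run in two stages does not hold: along the path the bonds change in one stage. At C8, N6-C8 reaches half of its change at 53% of the stretch of the path in which the bonds change, and C4-C8 reaches half of its change at 48% of that stretch. On the sequence of these two bonds, the blind forecast that N6-C8 would change before C4-C8 along the path stays open: the calculation does not settle it.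

Now to C8 and its neighbours N6 and C4. At 49% of the stretch of the path in which the bonds change the electronic energy at B3LYP-D3(BJ)/def2-SVP in the gas phase is 87.9 kcal/mol above the complex of the two partners, with N5-H2 at 1.04 Å (bond order 0.82), N6-C8 at 1.98 Å (0.50), C2-H2 at 1.89 Å (0.08), C4-C8 at 1.95 Å (0.48). The point at 49% of that stretch is not the path's end: its energy stands 67.1 kcal/mol above the minimum at the product end of the path. The calculation places the whole step at a 20.8 kcal/mol reaction energy in electronic energy between the minima at the two ends of the path at B3LYP-D3(BJ)/def2-SVP in the gas phase.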